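Which bonds change when a ketene carrying a benzoyl group meets an aldehyde, and how high is the barrier of that step?

Take the two structures as drawn: `c1ccc([C:10]([CH:3]=[C:8]=[O:4])=[O:1])cc1.CC(C)[CH:2]=[O:5]>>CC(C)[C@@H:2]1[O:1][C:10](c2ccccc2)=[CH:3][C:8](=[O:4])[O:5]1`. On the left stand two molecules. In one, a phenyl group sits on C10, and C10 also carries the ketone oxygen O1. Next to C10 stands C3, a carbon with one hydrogen, and C3 is doubly bonded to C8, which is doubly bonded in turn to O4: that run of atoms is the ketene group. Along the chain O1, C10, C3, C8 the drawing therefore shows a double bond, a single bond and a double bond, with a further double bond out to O4. In the other molecule, an isopropyl group sits on C2, which also carries one hydrogen and is doubly bonded to O5: this is the aldehyde group.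

Now look at the right-hand side. The product holds a six-membered ring, and walking around it gives C2, O1, C10, C3, C8, O5 and back to C2. The phenyl group is still on C10, the isopropyl group is still on C2, and O4 stands outside the ring as the carbonyl oxygen on C8. C2 is now a stereocentre, bearing a hydrogen, the isopropyl group and two ring oxygens.

Reading across the arrow, two bonds must form: O1-C2 closes between the ketone oxygen and the aldehyde carbon, and C8-O5 closes between the ketene carbon and the aldehyde oxygen. Four ring atoms come from the ketene partner and two from the aldehyde, so the ring is complete once both new bonds stand. The bonds already in the ring change order as well: C2-O5, C3-C8 and O1-C10 each drop to a single bond, and C10-C3 rises to a double bond. What remains is the height of this step.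

Each number in a solvent rests on single points at the gas-phase geometries, in electronic energy at B3LYP-D3(BJ)/def2-SVP, and is set against the gas phase; the barrier is counted from the complex of the two partners; up to 0.5 kcal/mol counts as about the same.

For the step drawn above, the calculation gives a barrier of 4.4 kcal/mol in the gas phase.

With the conductor-like model, acetonitrile raises the barrier by 1.3 kcal/mol; toluene raises it by 0.7 kcal/mol.

With SMD, acetonitrile raises the barrier by 1.0 kcal/mol; toluene raises it by 0.5 kcal/mol: the second counts as about the same as in the gas phase.

Which of the two continuum models is used, the conductor-like one or SMD, moves the barrier by no more than 0.5 kcal/mol for either solvent.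

The charges are IAO charges.

The labelled atoms are the ketene carbons C3 and C8 with the oxygen O4, the ketone carbon C10 with its oxygen O1, and the aldehyde carbon C2 with its oxygen O5: O1-C2 and C8-O5 form, C10-C3 rises to a double bond, O1-C10, C3-C8 and C2-O5 each drop to a single bond, and O4-C8 is drawn double on both sides of the arrow.

At the transition state the labelled atoms bear about as much charge, signs aside, as at the reactant end of the path.

In every 100 steps computed alike whose labelled atoms bear about as much charge, signs aside, at the transition state, acetonitrile in the conductor-like model lowers the barrier in 46, raises it in 18 and leaves it about the same in 36: this step belongs to the 18 with the higher barrier; in SMD acetonitrile raises this step's barrier.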